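A: The problem as it is set. Take the reaction `CN(O)[CH2:4]C[CH2:1][OH:9]>>CN(O)[CH:4]1C[CH2:1]1.[OH2:9]`, in which the reactant `CN(O)CCCO` gives the ring product `CN(O)C1CC1` and water. On the convention of the answer: what follows is electronic energy at B3LYP-D3/TZVP in the gas phase wherever nothing else is named, with each barrier counted from the reactant as the data set optimised it on its own. The energies are the RGD1 data set's own, at B3LYP-D3/TZVP; the set assigned the saddle point to this reaction with a trained classifier and reports no path followed from it at a DFT level; bond orders and charges are ours, at B3LYP-D3(BJ)/def2-SVP on the data set's geometries. How high is the barrier, and what are the four distances between the reacting atoms at the transition state?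

B: Begin with the drawn structures. Which bonds change?

A: Four. C1 carries the hydroxyl oxygen O9. C4 carries H4 and the nitrogen, which itself holds a methyl group and a hydroxyl group. One methylene carbon stands between C4 and C1. C1-O9 breaks and C4-H4 breaks. C4-C1 forms, which closes a ring of three carbons, and O9-H4 forms, which makes the water.

B: And the shape of the saddle point?

A: The reacting atoms C4, H4, O9 and C1 form a ring of four atoms.

B: What would one say about the height before seeing any number?

A: The forecaster reasoned that the hydroxyl group should leave poorly, with help only from the hydrogen that it takes up. It reasoned that negative character would then build on C4, and it thought that the neighbouring nitrogen would do nothing to steady that. It expected the closing of a small ring beside a hydrogen shift to force a tight and bent arrangement, so it expected a barrier above that of ordinary four-centre eliminations.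

B: And what does the calculation give?

A: It gives a barrier of 99.4 kcal/mol in electronic energy at B3LYP-D3/TZVP in the gas phase (above the reactant as the data set optimised it on its own). On the height: the blind forecast of 76.0 kcal/mol for the barrier in electronic energy at B3LYP-D3/TZVP in the gas phase (above the reactant as the data set optimised it on its own) lies 23.4 kcal/mol under the calculated value.

B: What about the two sides of the step?

A: The calculation gives a reaction energy of 21.8 kcal/mol in electronic energy at B3LYP-D3/TZVP in the gas phase (between the molecules of the two sides, each as the data set optimised it on its own). For the back reaction it gives a 77.6 kcal/mol reverse barrier in electronic energy at B3LYP-D3/TZVP in the gas phase (above the separate products, each as the data set optimised it on its own).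

B: Now the geometry. How did the forecaster picture the two breaking bonds?

A: The forecaster thought that the oxygen must be leaving before it could demand the hydrogen, so it expected C1-O9 to be considerably stretched. It expected C4-H4 to be stretched but not broken.

B: What lengths come out for the breaking bonds?

A: The saddle point shows a C1-O9 distance of 2.33 Å at the transition state and a C4-H4 distance of 1.26 Å. On the carbon-oxygen bond: the forecast of 2.00 Å for C1-O9 is 0.33 Å shorter than the calculated value. On the bond from carbon to hydrogen: the forecast of 1.40 Å for C4-H4 is 0.14 Å longer than the calculated value and counts as a hit.

B: And the two forming bonds?

A: The calculation gives a C4-C1 distance of 2.12 Å and an O9-H4 distance of 1.38 Å.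

B: Lengths of different kinds of bond are hard to set side by side. How far has each bond changed?

A: A word on the measure: by bond order is meant the Wiberg bond order in the IAO basis, by charge the IAO charge, at B3LYP-D3(BJ)/def2-SVP on the data set's geometries. On the breaking pair: C1-O9 stands at 59% of its change in bond order at the transition state, and C4-H4 stands at 39% of its change in bond order. On the forming pair: C4-C1 stands at 27% of its change in bond order, and O9-H4 stands at 34% of its change in bond order.

B: Does one bond stand out among the four?

A: C1-O9 is further along than C4-C1 at the transition state, and C1-O9 is further along than O9-H4 at the transition state. The same goes for the other breaking bond: at the transition state, C1-O9 is further along than C4-H4.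

B: Where does the charge sit at the saddle point?

A: The calculation puts a charge of -0.77 e on O9 at the transition state and a charge of 0.23 e on H4. The two carbons show a charge of -0.16 e on C4 and a charge of -0.07 e on C1.

B: And the position of the saddle point as a whole?

A: On the average: the four forming and breaking bonds have made 40% of their change in bond order on average, and this is an early transition state.

In short: a barrier of 99.4 kcal/mol in electronic energy at B3LYP-D3/TZVP in the gas phase (above the reactant as the data set optimised it on its own); C4-C1 at 2.12 Å and O9-H4 at 1.38 Å and C4-H4 at 1.26 Å and C1-O9 at 2.33 Å at the transition state.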